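What sits at the reacting atoms? The reaction as drawn is `C[CH3:6].N[C:3](N)=[N:2]O>>C[CH2:6][C:3](N)(N)[NH:2]O`. One molecule is ethane, and its reacting carbon C6 carries a methyl group, H6 and two further hydrogens. The other molecule is hydroxyguanidine: its one carbon, C3, carries two amino groups and a double bond to N2, and N2 carries a hydroxy group and, as drawn, no hydrogen.

A carbon-carbon bond forms, a hydrogen-nitrogen bond forms, a carbon-hydrogen bond breaks and a carbon-nitrogen double bond becomes a single bond: this step and the other members of its class, steps that start from two molecules, taken from a public data set and computed anew, share this pattern of bonds. In the steps of one class the same bonds change and the same ones share an atom; the members have at most 10 non-hydrogen atoms.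

Which bonds change, and between which atoms? C6-H6 breaks, and H6 ends up on the nitrogen that bears the hydroxy group, in the new H6-N2 bond. C6 binds to C3 through the new C6-C3 bond, which joins the two carbon skeletons. C3-N2 drops to a single bond.

How are the reacting atoms linked at the saddle point? C6, H6, N2 and C3 form a ring of four atoms there, with H6 between C6 and N2, and C3 between N2 and C6.

What is new in the product? C3 is now a saturated carbon bearing an ethyl group, two amino groups and N2, and N2 bears the former H6, its hydroxy group and C3.

Geometries from B3LYP-D3(BJ)/def2-SVP; on them electronic energies in the gas phase, barriers from the separated molecules.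

Between B3LYP/def2-SVP and B3LYP-D3(BJ)/def2-SVP this step's barrier moves by -5.6 kcal/mol: from 81.8 kcal/mol to 76.2 kcal/mol. Of its class 76 steps are computed alike: for them that move has a median of -4.4 kcal/mol, and eight of ten lie between -6.0 kcal/mol and -3.3 kcal/mol: this step lies inside that span. To estimate the barrier at B3LYP-D3(BJ)/def2-SVP of a next step computed alike, take its barrier at B3LYP/def2-SVP, add the median of the class and keep 1.6 kcal/mol as allowance; eight of ten or more of the counted steps lay inside. If nothing is added, this step's barrier at B3LYP/def2-SVP is 5.6 kcal/mol off the one at B3LYP-D3(BJ)/def2-SVP; adding the median gives 77.4 kcal/mol and leaves 1.2 kcal/mol: within the allowance. This step is itself among the 76 steps counted.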